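`COc1ccc(/[C:8]([CH3:3])=[CH:2]/[CH:6]=[O:7])cc1>>COc1ccc([C:8](=[CH2:3])/[CH:2]=[CH:6]\[OH:7])cc1`

`CC/[C:8]([CH3:3])=[CH:2]/[CH:6]=[O:7]>>CC[C:8](=[CH2:3])/[CH:2]=[CH:6]\[OH:7]`

Taken from left to right as drawn, each of the two reactions is a [1,5] sigmatropic shift of hydrogen from a methyl group, cis to the carbonyl group, to the oxygen of an enone or enal, giving a dienol.

One swap separates the two: the group on C8 is a 4-methoxyphenyl group in the 4-methoxyphenyl member and an ethyl group in the ethyl member. The left-hand side of each member is the enal, with C3 as a methyl carbon holding H3 and O7 as the carbonyl oxygen on C6. The right-hand side of each member is the dienol, with C3 as a terminal methylene carbon and O7 as a hydroxyl oxygen carrying the former H3. The bond changes are identical in both members. H3-O7 forms and H3-C3 breaks. C3-C8 rises to a double bond. C2-C6 rises to a double bond. C8-C2 drops to a single bond. C6-O7 drops to a single bond. On both sides of each reaction the swapped group sits directly on C8, an atom whose bonds change. In the 4-methoxyphenyl member, a ring carbon is bonded to C8, and the methoxy group sits on the ring carbon para to it. In the ethyl member, the methylene carbon of the ethyl group is bonded to C8.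

The four reaction energies are computed at B3LYP-D3(BJ)/def2-SVP for the gas phase; which member has the lower, that is the more negative, reaction energy is said only for differences above 1.0 kcal/mol; the structures of reactants and products were optimised once, at B3LYP-D3(BJ)/def2-SVP, and their harmonic frequencies come from that level too; for both members the reaction energy is taken between the reactant and the product, each at its lowest located minimum, right-hand side less left-hand side; each free energy is that of ideal gases at 1 atm and 298.15 K.

The reaction energies in electronic energy are 9.7 kcal/mol (the 4-methoxyphenyl member) and 10.7 kcal/mol (the ethyl member), 1.0 kcal/mol from each other: no lower member is named.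

Taken in free energy, the reaction energy is 10.5 kcal/mol in the 4-methoxyphenyl member's case and 11.7 kcal/mol in the ethyl member's; the two differ by 1.2 kcal/mol, with the 4-methoxyphenyl member the lower.

The difference, the ethyl member's reaction energy less the 4-methoxyphenyl member's, is what a formal exchange would cost or give: the ethyl member's reaction forwards together with the 4-methoxyphenyl member's backwards.

Between electronic energy and free energy the shifts in reaction energy are +0.8 kcal/mol for the 4-methoxyphenyl member, +1.0 kcal/mol for the ethyl member; the difference between the two changes by 0.2 kcal/mol, from +1.0 kcal/mol to +1.2 kcal/mol.

Within the class (75 counted pairs from 67 reactions), 0.3 kcal/mol is the median size of a difference's change, 1.5 kcal/mol that of a reaction energy's shift; in eight pairs out of ten the change is 0.5 kcal/mol or less; a lower member can be named in electronic energy in 44 pairs: in free energy the same member is lower in 39, the other in none, and the call is too close in 5; this pair is one of the pairs counted for the class.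

If a pair is a new one of this class, the difference in electronic energy is kept as the estimate in free energy, with 0.5 kcal/mol either way covering eight cases out of ten; in 39 of the 44 ranked pairs the lower member stays the same; single reaction energies are shifted at least twice as much, 1.5 kcal/mol against 0.3 kcal/mol in the median; whether the harmonic treatment is right in itself, these counts do not say.

For this pair the rule is off by 0.2 kcal/mol, a miss within the 0.5 kcal/mol that covers eight pairs in ten; no ranking can be given in electronic energy; in free energy the 4-methoxyphenyl member is the lower.

How often such an estimate holds was counted on some computed cases of the class; for further cases it may hold less often.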